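`O=[N+]([O-])c1cccc([C:7]([CH:3]=[C:4]=[O:10])=[O:2])c1.[CH2:9]=[O:1]>>O=[N+]([O-])c1cccc([C:7]2=[CH:3][C:4](=[O:10])[O:1][CH2:9][O:2]2)c1`

`FC(F)(F)[C:7]([CH:3]=[C:4]=[O:10])=[O:2].[CH2:9]=[O:1]>>FC(F)(F)[C:7]1=[CH:3][C:4](=[O:10])[O:1][CH2:9][O:2]1`

The pair shown is made of two reactions of a single class: each time, from left to right as drawn, a [4+2] cycloaddition of an alpha-oxoketene with a carbonyl compound to a 1,3-dioxin-4-one.

Same in the 3-nitrophenyl member and the trifluoromethyl member: two separate molecules stand on the left-hand side, and one of them is the carbonyl compound, C9 double-bonded to O1 and carrying two hydrogens. The other is the alpha-oxoketene, an open chain: O2 double-bonded to C7, C7 singly bonded to C3, C3 double-bonded to C4, C4 double-bonded to O10. On the right-hand side there is one molecule, with a six-membered ring. Ring path, for my own later check: C7, C3, C4, O1, C9, O2, and back to C7.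

Two bonds form in each member, O2-C9 and C4-O1. Nothing breaks outright; what is gone is double-bond character. C9-O1 drops to a single bond. O2-C7 drops to a single bond. C3-C4 drops to a single bond. C7-C3 rises to a double bond.

The one thing changed is the group on C7, and it stays on C7 on both sides of the arrow. C7 is itself an atom whose bonds change. In the 3-nitrophenyl member a phenyl ring carbon is attached to C7, and the nitro group stands on that ring, with one ring carbon between its own carbon and the attachment carbon, so it is on no atom whose bonds change. In the trifluoromethyl member the carbon carrying three fluorines is attached to C7.

Reactants and products keep their gas-phase structures, and the solvent model is applied to these in a single-point calculation; one definition serves both members: right-hand side less left-hand side, taken between the separate, relaxed molecules of the two sides; lower means more negative or less positive, and a lower member is named only where the two differ by more than 1.0 kcal/mol; what is compared throughout is the electronic reaction energy at B3LYP-D3(BJ)/def2-SVP.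

The 3-nitrophenyl member's reaction energy in the gas phase amounts to -35.8 kcal/mol, the trifluoromethyl member's to -35.2 kcal/mol; with a difference of 0.6 kcal/mol no lower member is named.

The 3-nitrophenyl member has a reaction energy of -35.5 kcal/mol in a conductor-like polarizable continuum model of acetonitrile, the trifluoromethyl member one of -34.0 kcal/mol; the difference comes to 1.5 kcal/mol, and the lower value belongs to the 3-nitrophenyl member.

The difference, the trifluoromethyl member's reaction energy less the 3-nitrophenyl member's, is itself a reaction energy: that of a formal exchange, the trifluoromethyl member's reaction run forwards and the 3-nitrophenyl member's run backwards.

As the medium changes, the 3-nitrophenyl member's reaction energy shifts by +0.3 kcal/mol, the trifluoromethyl member's by +1.2 kcal/mol: the difference goes from +0.6 kcal/mol to +1.5 kcal/mol, a change of 0.9 kcal/mol.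

For 824 counted pairs from 468 reactions of the class, 0.5 kcal/mol is the median size of a difference's change, 1.7 kcal/mol that of a reaction energy's shift; in eight pairs out of ten the change is 1.1 kcal/mol or less; a lower member is named in the gas phase in 551 pairs; in the conductor-like model of acetonitrile that member stays lower in 502, gives way in 1, and the call is too close in 48; this pair is one of the pairs counted for the class.

Looking ahead to the next pair of this class, carry the difference in the gas phase over unchanged; eight times out of ten the difference in the conductor-like model of acetonitrile lies within 1.1 kcal/mol of that; the lower member stays the lower in 502 of 551 pairs that can be ranked; a difference changes by 0.5 kcal/mol in the median, a reaction energy on its own shifts by 1.7 kcal/mol: at least twice as much; the 1.1 kcal/mol reflects how the differences scatter, not how accurate the continuum model is.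

This pair's own difference changes by 0.9 kcal/mol between the two settings, within the rule's 1.1 kcal/mol; and a ranking is possible in the conductor-like model of acetonitrile (the 3-nitrophenyl member lower) but not in the gas phase.

How often such an estimate holds was counted on some computed cases of the class; for further cases it may hold less often.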